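The question is which bonds change in the reaction `COc1ccccc1[C:4]1=[CH:5][CH:9]=[CH:3][C@@:6]1(C)[CH:2]=O>>COc1ccccc1[C@:4]1([CH:2]=O)[CH:5]=[CH:9][CH:3]=[C:6]1C`, and between which labelled atoms. In the reactant, C6 is the one saturated carbon of a five-membered carbon ring. Beyond its two ring neighbours it bears a methyl group and a formyl group, whose carbon is C2. On one side of C6 stands C4, which bears a phenyl ring with a methoxy group at the position adjacent to the link. On the other side stands C3, which bears a hydrogen. The two remaining ring atoms, C5 and C9, also bear one hydrogen each. The ring holds two double bonds as drawn, C4-C5 and C9-C3, joined through the single bond C5-C9.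

As drawn, from left to right, this step is a [1,5]-sigmatropic shift of an acyl group around a cyclopentadiene ring.

The formyl carbon C2 is the atom that changes its ring partner: C2-C6 breaks, and C2-C4 forms in the same step. C4 and C6 are neighbours in the ring, so the formyl group ends up on the adjacent ring carbon, the one that bears the methoxyphenyl group. The double bonds of the ring change places as well. C4-C5 drops to a single bond, and so does C9-C3, while C5-C9 rises to a double bond and C6-C3 rises to a double bond. C2 stays bonded to its oxygen and its hydrogen, the methyl group stays on C6, and the hydrogens stay on C5, C9 and C3. In the product `COc1ccccc1[C@:4]1([CH:2]=O)[CH:5]=[CH:9][CH:3]=[C:6]1C`, C4 is the saturated ring carbon and a stereocentre, bearing the formyl group and the methoxyphenyl group, and C6 is a doubly bonded ring carbon that bears the methyl group.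

B3LYP-D3(BJ)/def2-SVP for energies, geometries and harmonic frequencies alike, an ideal gas at 298.15 K and 1 atm; in this class one molecule passes through the saddle point, and barriers count from the reactant at its lowest located minimum. Added here are the changes in zero-point energy and thermal enthalpy and the entropy term, which is minus the temperature times the change in entropy. This reaction's barrier: 17.7 kcal/mol in electronic energy, 16.9 kcal/mol in free energy; the correction is -0.8 kcal/mol. In the 145 reactions counted for this class the median correction is -0.6 kcal/mol, four in five from -1.4 kcal/mol to +0.1 kcal/mol; here it lies inside that range. Taking 0.6 kcal/mol off the electronic barrier of each of these reactions gave the one in free energy to within 0.8 kcal/mol in at least four cases in five: the margin to keep. What the median correction gives here, 17.1 kcal/mol, misses the computed 16.9 kcal/mol by 0.2 kcal/mol: inside the margin.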